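`[N-:4]=[N+:2]=[O:5].COC(=O)[C:1]1=[CH:6]C(=O)C=CC1=O`

One group is swapped between these two reactions: the methoxycarbonyl group on C1 of `COC(=O)[C:1]1=[CH:6]C(=O)C=CC1=O` gives way to the acetyl group on C1 of `CC(=O)[C:1]1=[CH:6]C(=O)C=CC1=O`. What differs? In both members the group is bonded straight to C1 through its carbonyl carbon, and that carbonyl carries a methoxy oxygen in the one and a methyl in the other.

Now bring in the partner, nitrous oxide, `[N-:4]=[N+:2]=[O:5]`. Where does it attack? It adds across the C1-C6 double bond: O5-C1 forms, N4-C6 forms, and C1-C6 and N2-O5 each drop to a single bond. The product has a five-membered ring fused to the six-membered one. You can see that the swapped group stands on C1, an atom that gains a bond, and right next to C6, which gains one too.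

That leaves you with some open questions. Does the swap touch the barrier? Does it touch O5-C1, at the carbon carrying the group, or N4-C6 next door?

A word on the ground rules: what follows is electronic energy at ωB97M-V/def2-TZVP on geometries from B3LYP-D3(BJ)/def2-SVP in the gas phase wherever nothing else is named, with each barrier counted from the separated molecules. Take the barrier now: from the methoxycarbonyl member to the acetyl member the barrier in electronic energy above the separated molecules at ωB97M-V/def2-TZVP//B3LYP-D3(BJ)/def2-SVP in the gas phase goes down by 1.7 kcal/mol, from 31.0 kcal/mol to 29.3 kcal/mol.

Next, open up each transition state. For the bonds and atoms, the charges are IAO charges and the bond orders are of Wiberg's kind, in the IAO basis, at B3LYP-D3(BJ)/def2-SVP. Start at the carbon carrying the group. Has O5-C1 come as far as N4-C6? At the transition state of the methoxycarbonyl member, O5-C1 is less advanced than N4-C6. Turn to the other group: at the transition state of the acetyl member, O5-C1 is less advanced than N4-C6.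

What about the charges on the reacting atoms, and how evenly the bonds change? Here the two members are about the same in the mean share of their change in bond order that the two forming bonds have made, the charge on O5, the charge on N4, the charge on C1, the charge on C6 and the synchronicity, all at the transition state. Where on the path does the saddle point stand? The transition state is central in both members.

Now go to the end of the step, the fused ring product. The reaction energy in electronic energy between the separate, relaxed molecules of the two sides at ωB97M-V/def2-TZVP//B3LYP-D3(BJ)/def2-SVP in the gas phase for the methoxycarbonyl member, -2.2 kcal/mol, and that for the acetyl member, -2.8 kcal/mol, are about the same.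

How far does the effect hang on the method that supplied the geometries? Judge that for yourself: the barrier in electronic energy above the separated molecules at B3LYP-D3(BJ)/def2-SVP in the gas phase for the acetyl member, 24.8 kcal/mol, is lower than that for the methoxycarbonyl member, 26.2 kcal/mol.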